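The forecaster could see the two drawn structures, the list of bonds that change, the level of theory and the medium; it saw no energy, no distance and no bond order. The reactant is `[H]/N=[C:5](/C[N:7]=[C:4](C)C)[CH2:3]N`, the product `[H]/N=[C:5]1/C[N:7]1[C:4](C)(C)[CH2:3]N`. In the reactant C5 carries an imine nitrogen, the aminomethyl carbon C3 and a methylene group that is bonded to N7. N7 in turn is doubly bonded to C4, which bears two methyl groups. Between the two drawings C3-C5 breaks, C3-C4 forms and C5-N7 forms, while C4-N7 drops to a single bond. In the product C5, the methylene carbon and N7 make up a three-membered ring, and C4 has four carbon or nitrogen neighbours. The four reacting atoms C3, C4, N7 and C5 form a ring of four atoms at the transition state.

From the structures alone the forecaster pictured a carbon shift coupled to ring closure. It reasoned that N7 would act as an internal nucleophile toward C5, while C3 would leave C5 and arrive at C4. The forecaster argued that no charged group would push such a rearrangement, so the energetic demand should be great. The forecaster thought that the two methyl groups on C4 would add to the cost of making a quaternary centre there. It reasoned that the aminomethyl group would have no particular aptitude for migration. The only help it expected was that the exocyclic imine on C5 could take up electron density during the attack by N7. The forecaster judged that the small ring with its exocyclic double bond and the loss of the imine double bond should place the product above the reactant. The forecaster inferred that the transition state should therefore look like the product, with the ring expected to be largely closed and C3 expected to stand at a long distance from C5.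

The geometry of the saddle point comes next. The calculation gives lengths of 2.46 Å for C3-C4 and 1.58 Å for C5-N7 and 2.12 Å for C3-C5 at the transition state. A word on definitions is needed for the bond orders: charges are IAO charges and bond orders are Wiberg bond orders in the IAO basis, at B3LYP-D3(BJ)/def2-SVP on the data set's geometries. The calculation then gives a bond order of 0.70 for C5-N7 at the transition state, a bond order of 0.39 for C3-C5 and a bond order of 0.26 for C3-C4. For the former double bond it gives a bond order of 1.19 for C4-N7. As shares of the change between the reactant and the product: C5-N7 has made 64% of its change in bond order, and C3-C5 has made 61% of its change in bond order. For the new carbon-carbon bond, C3-C4 has made 27% of its change in bond order. Over all of them, on average the three forming and breaking bonds stand at 51% of their change in bond order. The charges of the four-membered arrangement are -0.22 e on C3, 0.22 e on C5 and -0.30 e on N7.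

The remaining question is how high this saddle point stands. As a convention, unless something else is named, an energy here is an electronic energy at B3LYP-D3/TZVP in the gas phase, and a barrier is counted from the reactant as the data set optimised it on its own. The RGD1 data set gives the energies, at B3LYP-D3/TZVP; ours, on the set's geometries, are the bond orders and charges, at B3LYP-D3(BJ)/def2-SVP; the set assigned the saddle point to this reaction with a trained classifier, and it reports no path followed from it at a DFT level. The calculation gives a barrier of 98.7 kcal/mol in electronic energy at B3LYP-D3/TZVP in the gas phase (above the reactant as the data set optimised it on its own). For the two sides it gives a reaction energy in electronic energy at B3LYP-D3/TZVP in the gas phase (between the molecules of the two sides, each as the data set optimised it on its own) that comes to 24.8 kcal/mol. For the back reaction it gives a reverse barrier in electronic energy at B3LYP-D3/TZVP in the gas phase (above the product as the data set optimised it on its own) that comes to 73.9 kcal/mol.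

The verdicts can now be set out item by item. On the ring-closing bond: the blind forecast of 1.70 Å for C5-N7 at the transition state is 0.12 Å longer than the calculated value and counts as a hit. On the breaking bond: the forecast of 2.20 Å for C3-C5 is 0.08 Å longer than the calculated value and counts as a hit. On the position of the saddle point: the blind forecast that the transition state would be late does not hold: the saddle point is central. On the barrier: the blind forecast of 55.0 kcal/mol for the barrier in electronic energy at B3LYP-D3/TZVP in the gas phase (above the reactant as the data set optimised it on its own) lies 43.7 kcal/mol under the calculated value.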